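Start with what the two drawings show. The diene `[CH2:9]=[CH:2][C:6](=[CH2:4])C` carries a methyl group on C6, one of its two inner carbons; C2 is the other inner carbon, and the two methylene ends are C9 and C4. Its partner `[CH2:7]=[CH:8]C(=O)C(F)(F)F` is a vinyl ketone: C7 is the bare methylene end of the alkene, and C8 bears the carbonyl group, which in turn holds the trifluoromethyl group. With labels, the whole change is `C[C:6]([CH:2]=[CH2:9])=[CH2:4].O=C(C(F)(F)F)[CH:8]=[CH2:7]>>C[C:6]1=[CH:2][CH2:9][CH2:7][C@H:8](C(=O)C(F)(F)F)[CH2:4]1`.

Reading from left to right, two new carbon-carbon bonds are needed. C9-C7 forms, joining the two methylene ends that stand away from the substituents. C4-C8 forms as well, and it links the methylene next to the methyl-bearing C6 with the carbon that bears the ketone. Inside the diene, C9-C2 drops to a single bond and C6-C4 drops to a single bond, while C2-C6 rises to a double bond. In the ketone partner, C7-C8 drops to a single bond. The product `C[C:6]1=[CH:2][CH2:9][CH2:7][C@H:8](C(=O)C(F)(F)F)[CH2:4]1` is a cyclohexene in which the methyl group sits on the ring alkene and the trifluoroacetyl group sits on C8, now a stereocentre.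

At the saddle point the reacting atoms form a ring of six atoms, the diene is s-cis and the approach is exo. The geometries of the saddle point and of the minima on both sides were optimised at B3LYP-D3(BJ)/def2-SVP in the gas phase; every other level is a single point on those structures.

Someone planning a synthesis who meets a barrier in a paper has two plain questions. How high is the climb for this step at the geometry's own level? And what number comes out for the same saddle point when another level is named beside it?

A word on conventions comes before any number: energies are given in electronic energy at B3LYP-D3(BJ)/def2-SVP in the gas phase, unless something else is named, and a barrier is counted from the separated molecules. For this cycloaddition, the barrier in electronic energy above the separated molecules in the gas phase, always with the saddle point and the minima on both sides as optimised at B3LYP-D3(BJ)/def2-SVP, comes to 7.5 kcal/mol at B3LYP-D3(BJ)/def2-SVP, 6.7 kcal/mol at B3LYP-D3(BJ)/6-31G(d), 12.3 kcal/mol at M06-2X/6-311+G(d,p) and 5.5 kcal/mol at PBE0-D3(BJ)/def2-SVP.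

The energy of the whole reaction is a separate matter. At the geometry's own level the cyclohexene comes with a -47.5 kcal/mol reaction energy in electronic energy between the separate, relaxed molecules of the two sides at B3LYP-D3(BJ)/def2-SVP in the gas phase. The single point with the second basis set yields a -47.2 kcal/mol reaction energy in electronic energy between the separate, relaxed molecules of the two sides at B3LYP-D3(BJ)/6-31G(d)//B3LYP-D3(BJ)/def2-SVP in the gas phase. Next in the list stands a -47.9 kcal/mol reaction energy in electronic energy between the separate, relaxed molecules of the two sides at M06-2X/6-311+G(d,p)//B3LYP-D3(BJ)/def2-SVP in the gas phase. The last of the four levels has a -57.9 kcal/mol reaction energy in electronic energy between the separate, relaxed molecules of the two sides at PBE0-D3(BJ)/def2-SVP//B3LYP-D3(BJ)/def2-SVP in the gas phase.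

Now the shifts of the barrier against the geometry's own level, taken in the same order. To begin, going from B3LYP-D3(BJ)/def2-SVP to B3LYP-D3(BJ)/6-31G(d)//B3LYP-D3(BJ)/def2-SVP, in electronic energy in the gas phase, moves the barrier, counted from the separated molecules, by 0.7 kcal/mol, which counts as about the same. Then, going from B3LYP-D3(BJ)/def2-SVP to M06-2X/6-311+G(d,p)//B3LYP-D3(BJ)/def2-SVP, in electronic energy in the gas phase, raises the barrier, counted from the separated molecules, by 4.8 kcal/mol. Finally, going from B3LYP-D3(BJ)/def2-SVP to PBE0-D3(BJ)/def2-SVP//B3LYP-D3(BJ)/def2-SVP, in electronic energy in the gas phase, lowers the barrier, counted from the separated molecules, by 1.9 kcal/mol.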